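`C[C:9]([CH-:3][N+:4](c1ccncc1)=[CH2:7])=[C:10](C)[CH3:2]>>C/[C:9](=[CH:3]/[N:4](c1ccncc1)[CH3:7])[C:10](C)=[CH2:2]`

`COC(=O)C[N+:4](=[CH2:7])[CH-:3][C:9](C)=[C:10](C)[CH3:2]>>COC(=O)C[N:4]([CH3:7])/[CH:3]=[C:9](/C)[C:10](C)=[CH2:2]`

The two reactions drawn here belong to one class: read from left to right, each is a [1,6] shift of hydrogen from a methyl group, cis to the dipole on the far carbon of the vinyl group, to the methylene end of a vinyl azomethine ylide, giving an N-methyl-1-aminodiene.

Both reactions share one reacting skeleton. In each reactant, N4 bears a formal positive charge and is double-bonded to the methylene carbon C7; it is also bonded to C3, which bears a formal negative charge. C3 is joined to C9, and C9 bears a methyl group and is double-bonded to C10. C10 carries one methyl group and another methyl carbon, C2, which holds H2. In both the 4-pyridyl member and the (methoxycarbonyl)methyl member, the H2-C2 bond breaks and the H2-C7 bond forms in the same step. C2-C10 rises to a double bond, C9-C3 rises to a double bond, C10-C9 drops to a single bond, and N4-C7 drops to a single bond. The one group that is changed sits on N4, the atom bonded directly to C7, which receives H2, and to C3. In the 4-pyridyl member, N4 carries a pyridine ring through the ring carbon opposite the ring nitrogen. In the (methoxycarbonyl)methyl member, N4 carries a methylene carbon bearing a methyl ester group. Each product is an uncharged aminodiene: C7 is a methyl group on N4, and N4 stands on C3 of the diene C3, C9, C10, C2.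

A gap is called only where it is larger than 1.0 kcal/mol; all barriers here are electronic energies in the gas phase; each structure is the one optimised at B3LYP-D3(BJ)/def2-SVP, whatever the level of its energy; for either member a barrier is the height above the reactant at its lowest located minimum. At M06-2X/def2-TZVP the barrier is 4.6 kcal/mol for the 4-pyridyl member and 6.9 kcal/mol for the (methoxycarbonyl)methyl member; between the two lies a gap of 2.3 kcal/mol, the 4-pyridyl member being the lower. At ωB97M-V/def2-TZVP one finds a barrier of 5.0 kcal/mol for the 4-pyridyl member and of 6.5 kcal/mol for the (methoxycarbonyl)methyl member; the 4-pyridyl member's is the lower by 1.5 kcal/mol. Going from M06-2X/def2-TZVP to ωB97M-V/def2-TZVP, the barrier of the 4-pyridyl member moves by +0.4 kcal/mol, that of the (methoxycarbonyl)methyl member by -0.4 kcal/mol; the gap between the two, counted as the (methoxycarbonyl)methyl member's barrier less the 4-pyridyl member's, changes from +2.3 kcal/mol to +1.5 kcal/mol, by 0.8 kcal/mol. Taking the counted pairs of the class together, 41 pairs of 49 reactions, a gap moves by 0.3 kcal/mol in the median where a barrier moves by 0.4 kcal/mol (sizes alone), and by 0.6 kcal/mol or less in eight pairs of ten; counted over the 22 pairs whose gap is called at M06-2X/def2-TZVP: the same order at ωB97M-V/def2-TZVP in 21, the other order in none, too close to call in 1; this pair is one of those counted. For a further pair of this class, the estimate of the gap at ωB97M-V/def2-TZVP is the gap at M06-2X/def2-TZVP, to within 0.6 kcal/mol in eight cases of ten; a barrier by itself moves by 0.4 kcal/mol in the median, more than a gap (0.3 kcal/mol) but less than twice as far; what is counted is what the change of level does to a pair's gap, not the error of either level. Worked on this pair: a move of 0.8 kcal/mol, beyond the allowance of 0.6 kcal/mol; the 4-pyridyl member has the lower barrier at M06-2X/def2-TZVP and at ωB97M-V/def2-TZVP alike: the order holds.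

How often such an estimate holds was counted on some computed cases of the class; for further cases it may hold less often.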